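I start with what the forecaster had in front of it. It could see the two structures, the bonds that change, the level, the medium and what was asked. It could see no number of the calculation: no energy, no length, no bond order. I will read the same drawing now. The step as drawn is `CC[N:4]=[N+:8]=[N-:7].CC(=O)c1ccc([C:2]#[CH:1])cc1>>CC[n:4]1[n:8][n:7][cH:1][c:2]1-c1ccc(C(C)=O)cc1`. As drawn, from left to right, this step is a 1,3-dipolar cycloaddition of an azide to an alkyne. Partner A is `CC[N:4]=[N+:8]=[N-:7]`, which bears N4, N7 and N8, and partner B is `[CH:1]#[C:2]c1ccc(C(C)=O)cc1`, which bears C1 and C2.

I read the atoms off one at a time. Partner A is a chain of three nitrogens. N4 carries the ethyl group. N8 stands in the middle with the formal plus charge. N7 is the terminal nitrogen with the formal minus charge. In partner B, C1 is the terminal alkyne carbon and keeps its hydrogen. C2 is the internal alkyne carbon and carries the aryl ring. That ring has an acetyl group para to the alkyne. The drawing leaves the acetyl group and the ethyl group as they are. Two bonds must form: N4-C2 and N7-C1. The product is a five-membered ring holding N4, N8, N7, C1 and C2. The ethyl group and the aryl ring end up on neighbouring ring atoms. I commit to that reading and move on.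

Now the expectations. The forecaster reasoned that the acetyl group would withdraw electrons from the alkyne. It expected this to make partner B a better match for the nucleophilic end of the azide. The forecaster mistook N7 for that nucleophilic end, which in an azide is the substituted nitrogen, here N4. It thought C1 the more electrophilic carbon of the alkyne. So N7-C1 should be the shorter of the two forming bonds. Both should still be long at the transition state. The forecaster reasoned that this uncatalysed addition would be slow even with the acetyl group in place. It expected real activation to be needed above the weakly bound complex. The transition state should stand central on the path.

Nothing computed has entered yet. I turn to the calculation now.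

Energies need a convention, so I fix it here: unless the sentence names something else, read every energy as electronic energy at ωB97X-D/def2-TZVP on geometries from B3LYP-D3(BJ)/def2-SVP in the gas phase and every barrier as measured from the complex of the two partners. I begin with what it costs to bring the partners into shape. The electronic distortion energy of partner A at B3LYP-D3(BJ)/def2-SVP in the gas phase, 18.8 kcal/mol, is larger than that of partner B, 8.3 kcal/mol. Against that stands an electronic interaction energy of -14.7 kcal/mol between the two distorted partners at the transition state at B3LYP-D3(BJ)/def2-SVP in the gas phase. The 18.8 kcal/mol of electronic energy to distort partner A, the 8.3 kcal/mol of electronic energy to distort partner B and the electronic interaction energy of -14.7 kcal/mol between them add up to the barrier of 12.4 kcal/mol in electronic energy above the separated molecules at B3LYP-D3(BJ)/def2-SVP in the gas phase.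

Next I want the height that the forecast aimed at, counted from the complex. The calculation gives a barrier of 24.7 kcal/mol at ωB97X-D/def2-TZVP//B3LYP-D3(BJ)/def2-SVP in the gas phase, in electronic energy, above the complex of the two partners. The blind forecast of 27.0 kcal/mol for the barrier in electronic energy above the complex of the two partners at ωB97X-D/def2-TZVP//B3LYP-D3(BJ)/def2-SVP in the gas phase lies 2.3 kcal/mol over the calculated value.

Then I look past the saddle point, to the end of the path. For the whole step the calculation has a reaction energy of -68.8 kcal/mol at ωB97X-D/def2-TZVP//B3LYP-D3(BJ)/def2-SVP in the gas phase, in electronic energy, between the minima at the two ends of the path.

I go back to the geometry of the saddle point and take one forming bond at a time. I begin with the two terminal atoms. The optimised structure has N7-C1 measuring 2.12 Å at the transition state. The forecast of 2.15 Å for N7-C1 is 0.03 Å longer than the calculated value and counts as a hit. Now the two atoms that carry the substituents. Here the structure has N4-C2 measuring 2.23 Å. The forecast of 2.30 Å for N4-C2 is 0.07 Å longer than the calculated value and counts as a hit. For scale, the finished ring has N7-C1 measuring 1.36 Å at the product end of the path and N4-C2 measuring 1.37 Å.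

Lengths alone leave me short, so I add electronic measures: bond orders are Wiberg bond orders in the IAO basis and charges are IAO charges, at B3LYP-D3(BJ)/def2-SVP. The new bonds show a bond order of 0.33 for N7-C1 at the transition state and a bond order of 0.25 for N4-C2. Inside partner A I find a bond order of 1.47 for N4-N8 and a bond order of 2.11 for N8-N7. Inside partner B there is a bond order of 2.48 for C2-C1. For the two nitrogens that bond to carbon I set the charges side by side. N4 has -0.30 e on N4 at the reactant end of the path and -0.20 e on N4 at the transition state. N7 has -0.20 e on N7 at the reactant end of the path and -0.16 e on N7 at the transition state.

How far along is each bond? N7-C1 has made 24% of its change in bond order, and N4-C2 has made 20% of its change in bond order. On average the two forming bonds stand at 22% of their change in bond order. The calculation also gives a synchronicity of 0.91 at the transition state. At the transition state, N7-C1 and N4-C2 are about equally far along. Along the path the bonds change in one stage. The blind forecast that the transition state would be central does not hold: this is an early transition state.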